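The two paths have a lot in common: the same kind of ring, the same broken bond and the same chain of atoms at the end. The starting point is `C[Si](C)(C)[C@H:2]1[C:1](=O)[CH:4]=[C:3]1Cl`, a cyclobutenone, and its ring has four carbons. C1 is the ketone carbon. C2 carries the trimethylsilyl group and one hydrogen, C3 carries the chlorine, and C4 carries one hydrogen and is double-bonded to C3.

The ring opening on the Z-alkene path is drawn as `C[Si](C)(C)[C@H:2]1[C:1](=O)[CH:4]=[C:3]1Cl>>C[Si](C)(C)/[CH:2]=[C:3](\Cl)[CH:4]=[C:1]=O`. One bond breaks, C1-C2. C1-C4 rises to a double bond, C3-C2 rises to a double bond, and C4-C3 drops to a single bond. Walk along the open chain and the atoms line up plainly: silicon on C2, a double bond to C3, which holds the chlorine, a single bond to C4, a double bond to C1, and a double bond to oxygen. That end of the chain is a ketene.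

The E-alkene path is drawn as `C[Si](C)(C)[C@@H:2]1[C:1](=O)[CH:4]=[C:3]1Cl>>C[Si](C)(C)/[CH:2]=[C:3](/Cl)[CH:4]=[C:1]=O`. Its ring is drawn as the mirror image at C2, with the same atoms bonded to the same atoms, and the same bond breaks. The hand drawn is arbitrary: either enantiomer can take either path. For anyone planning with this ring, the fork lies in the shape of the alkene. In `C[Si](C)(C)/[CH:2]=[C:3](\Cl)[CH:4]=[C:1]=O`, the Z-alkene, the silicon and the chlorine stand on the same side of the C3-C2 double bond. In `C[Si](C)(C)/C=C(/Cl)C=C=O`, the E-alkene, they stand on opposite sides.

That leaves some plain questions. Where on its path does each transition state stand? How high is each barrier, and which path has the smaller one? What do the atoms of the breaking bond look like at the saddle point? And what about the two products?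

Two definitions come in here. By bond order is meant the Wiberg bond order in the IAO basis, by charge the IAO charge, at B3LYP-D3(BJ)/def2-SVP. Now to the saddle points themselves. In the calculation, the transition state is central in both paths.

Next come the heights. Unless the sentence names something else, read every energy as electronic energy at ωB97M-V/def2-TZVP on geometries from B3LYP-D3(BJ)/def2-SVP in the gas phase and every barrier as measured from the reactant at its lowest located minimum. Both paths can now be set side by side. From the Z-alkene path to the E-alkene path the barrier in electronic energy above the reactant at its lowest located minimum at ωB97M-V/def2-TZVP//B3LYP-D3(BJ)/def2-SVP in the gas phase goes down by 3.5 kcal/mol, from 26.3 kcal/mol to 22.8 kcal/mol. On these numbers, the E-alkene path is favoured over the Z-alkene path, of the paths computed.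

Now look at the transition states more closely, at the ketone carbon and the silicon-bearing carbon, the two ends of the breaking bond. The two paths are about the same in the charge on C1 and the charge on C2, all at the transition state.

Do the open chains differ in energy? The reaction energy in electronic energy between the reactant and the product, each at its lowest located minimum at ωB97M-V/def2-TZVP//B3LYP-D3(BJ)/def2-SVP in the gas phase on the Z-alkene path, -1.7 kcal/mol, and that on the E-alkene path, -0.9 kcal/mol, are about the same.

A second pair of barriers can stand beside the first. The barrier in electronic energy above the reactant at its lowest located minimum at B3LYP-D3(BJ)/def2-SVP in the gas phase on the Z-alkene path, 22.6 kcal/mol, is higher than that on the E-alkene path, 20.4 kcal/mol.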